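In the diene `[CH2:1]=[CH:4][C:2](=[CH2:3])C(F)(F)F` a trifluoromethyl group sits on C2, an inner carbon that lies between the methylene end C3 and C4. In the alkene `[CH2:5]=[CH:7]C(N)=O` a primary amide group sits on C7, next to the methylene end C5. Two bonds form, C1-C5 and C3-C7, and the product `NC(=O)[C@H:7]1[CH2:5][CH2:1][CH:4]=[C:2](C(F)(F)F)[CH2:3]1` is a cyclohexene. C1-C4, C2-C3 and C5-C7 each drop to a single bond, while C4-C2 rises to a double bond. At the saddle point the reacting atoms make a ring of six, in the exo shape, with the amide carbonyl group s-cis to the reacting C5-C7 double bond.

The forecaster reasoned that both substituents pull electron density out of their partners, so that the mutual polarization between diene and alkene would be weak. It therefore expected a barrier above that of the unsubstituted pairing, and it thought that the exo arrangement and the contact at the amide-bearing carbon would add to it. For the reaction energy the forecaster argued that three pi bonds become two sigma bonds and one pi bond in an unstrained ring, so that a strong release of energy should result. It expected this release to be tempered by the lost conjugation of the amide with its alkene.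

From here on, energies are given in electronic energy at ωB97M-V/def2-TZVP//B3LYP-D3(BJ)/def2-SVP in the gas phase, unless something else is named, and a barrier is counted from the separated molecules. The saddle point stands as a 14.4 kcal/mol barrier in electronic energy above the separated molecules at ωB97M-V/def2-TZVP//B3LYP-D3(BJ)/def2-SVP in the gas phase. On the height of this step, the blind forecast of 21.5 kcal/mol for the barrier in electronic energy above the separated molecules at ωB97M-V/def2-TZVP//B3LYP-D3(BJ)/def2-SVP in the gas phase was 7.1 kcal/mol too high. Across the whole step the calculation finds a reaction energy in electronic energy between the separate, relaxed molecules of the two sides at ωB97M-V/def2-TZVP//B3LYP-D3(BJ)/def2-SVP in the gas phase that comes to -50.6 kcal/mol. The blind forecast of -39.0 kcal/mol for the reaction energy in electronic energy between the separate, relaxed molecules of the two sides at ωB97M-V/def2-TZVP//B3LYP-D3(BJ)/def2-SVP in the gas phase was 11.6 kcal/mol too high.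

The same saddle point can be quoted in other kinds of energy. With vibrations included, it becomes a 16.2 kcal/mol barrier in electronic energy with zero-point energy above the separated molecules at ωB97M-V/def2-TZVP//B3LYP-D3(BJ)/def2-SVP in the gas phase. The thermal terms lead to a 15.4 kcal/mol barrier in enthalpy above the separated molecules at ωB97M-V/def2-TZVP//B3LYP-D3(BJ)/def2-SVP in the gas phase. Next comes a 29.0 kcal/mol barrier in free energy (harmonic, 1 atm) above the separated molecules at ωB97M-V/def2-TZVP//B3LYP-D3(BJ)/def2-SVP in the gas phase. A different handling of the soft vibrations yields a 30.0 kcal/mol barrier in free energy (low modes after Grimme, 1 atm) above the separated molecules at ωB97M-V/def2-TZVP//B3LYP-D3(BJ)/def2-SVP in the gas phase. The standard state of a free energy fixes the reference concentration or pressure at which every species is counted, and for dissolved species this is by convention one mole per litre. At that concentration the computed value is a 28.1 kcal/mol barrier in free energy (low modes after Grimme, 1 M) above the separated molecules at ωB97M-V/def2-TZVP//B3LYP-D3(BJ)/def2-SVP in the gas phase.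

The other choice is the starting point of the count. The two partners form a complex ahead of the saddle point, and from it the climb is a 19.3 kcal/mol barrier in electronic energy above the complex of the two partners at ωB97M-V/def2-TZVP//B3LYP-D3(BJ)/def2-SVP in the gas phase. In free energy the same zero gives a 21.8 kcal/mol barrier in free energy (low modes after Grimme, 1 atm) above the complex of the two partners at ωB97M-V/def2-TZVP//B3LYP-D3(BJ)/def2-SVP in the gas phase.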